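The reactant end of the path holds two partners. One is `CC(=O)[CH:1]=[N+:7]=[N-:8]`: C1 carries the acetyl group and a hydrogen and is bonded to N7, and N7 is bonded to the terminal N8. Formal charges stand on the two nitrogens, plus on N7 and minus on N8. The other is `Fc1cc(F)cc(C[C:5]#[CH:6])c1`, a terminal alkyne: C6 bears the hydrogen, and C5 bears a methylene group that links it to a benzene ring with two fluorine atoms.

The whole step as drawn is `CC(=O)[CH:1]=[N+:7]=[N-:8].Fc1cc(F)cc(C[C:5]#[CH:6])c1>>CC(=O)[C@@H:1]1[N:7]=[N:8][C:5](Cc2cc(F)cc(F)c2)=[CH:6]1`.

As drawn, from left to right, this step is a 1,3-dipolar cycloaddition of a diazo compound to an alkyne.

Reading across the arrow, two bonds form, C1-C6 and N8-C5, and both join one partner to the other. C1, N7, N8, C5 and C6 then make up a ring of five atoms in the drawn product, with the acetyl group on C1 and the methylene group on C5. C1-N7 drops to a single bond. C6-C5, a triple bond on the left of the arrow, is a double bond on the right. The carbonyl group on C1 and the benzene ring are drawn alike on both sides.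

The two gaps to watch are C1-C6 and N8-C5, each with an energy beside it. Unless something else is named, barriers are counted from the complex of the two partners and given in electronic energy, in the gas phase, at B3LYP-D3(BJ)/def2-SVP. By bond order is meant the Wiberg bond order in the IAO basis. Start with C1 and C6, and with N8 and C5. In the calculation, 4% into the stretch of the path in which the bonds change, the electronic energy at B3LYP-D3(BJ)/def2-SVP in the gas phase stands at 12.7 kcal/mol above the complex of the two partners; C1-C6 is 2.52 Å long (bond order 0.07), N8-C5 is 2.55 Å long (0.06).

How high does the energy stand at the transition state? The calculation finds a 21.0 kcal/mol barrier above the complex of the two partners, in electronic energy at B3LYP-D3(BJ)/def2-SVP in the gas phase, and beside it a 23.1 kcal/mol barrier above the complex of the two partners, in electronic energy at ωB97M-V/def2-TZVP//B3LYP-D3(BJ)/def2-SVP in the gas phase.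

Where does the transition state lie? 33% of the stretch of the path in which the bonds change lies before the transition state.

How long are C1-C6 and N8-C5 at the transition state? 33% into the stretch of the path in which the bonds change, the electronic energy at B3LYP-D3(BJ)/def2-SVP in the gas phase stands at 21.0 kcal/mol above the complex of the two partners; C1-C6 is 2.20 Å long (bond order 0.32), N8-C5 is 2.27 Å long (0.28). The reacting atoms there form a ring of five atoms, and the carbonyl of the acetyl group is s-trans to the C1-N7 double bond.

How far have the bond changes come there? Judged by how far the bond changes have come at the transition state, 28% on average (under 40% early, over 60% late), the transition state is early; the per cent of the stretch says where it lies on the way, which is another measure. Along the path the bonds change in one stage.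

How long are C1-C6 and N8-C5 on the product side of the transition state? 98% into the stretch of the path in which the bonds change, the electronic energy at B3LYP-D3(BJ)/def2-SVP in the gas phase stands at 33.8 kcal/mol below the complex of the two partners; C1-C6 is 1.53 Å long (bond order 0.99), N8-C5 is 1.56 Å long (0.99).

At 98% of that stretch the path is not yet at its end: the energy there lies 6.2 kcal/mol above the minimum at the product end of the path. The calculation has a reaction energy that comes to -40.0 kcal/mol between the minima at the two ends of the path, in electronic energy at B3LYP-D3(BJ)/def2-SVP in the gas phase.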